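What does "the barrier" of this step mean, if one saddle point can be quoted as several numbers?

Start with the drawing: `COC(=O)[N:4]=[N+:7]=[N-:1].C[C:8]#[C:3]c1ncco1>>COC(=O)[n:4]1[n:7][n:1][c:3](-c2ncco2)[c:8]1C`. N4, one end of the azide chain, carries the ester group. N7 stands in the middle of that chain, and N1 is its other end. On the alkyne, C8 carries the methyl group and C3 carries the oxazole ring. N4-C8 and N1-C3 are the two new bonds. At the transition state the reacting atoms form a ring of five atoms.

The step drawn here, read from left to right, is a 1,3-dipolar cycloaddition of an azide to an alkyne.

From the structures alone, what height would one guess? The forecaster reasoned that the ester group on N4 should lower the barrier. It reasoned that the oxazole ring on C3 should assist. The methyl group on C8 should cost only a little. The forecaster concluded that the barrier should sit somewhat below that of unactivated azide-alkyne pairs. For the energy of the whole step, the forecaster argued that two weak pi bonds would be traded for two new sigma bonds. It expected the new ring to add to the gain, so the reaction energy should be negative.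

One saddle point can be quoted in several ways, so the terms come before the figure. Here the level is ωB97M-V/def2-TZVP//B3LYP-D3(BJ)/def2-SVP in the gas phase, energies are told in electronic energy and a barrier is measured from the complex of the two partners, save where something else is named.

The calculation finds a barrier of 27.7 kcal/mol at ωB97M-V/def2-TZVP//B3LYP-D3(BJ)/def2-SVP in the gas phase, in electronic energy, above the complex of the two partners. The blind forecast of 22.0 kcal/mol for the barrier in electronic energy above the complex of the two partners at ωB97M-V/def2-TZVP//B3LYP-D3(BJ)/def2-SVP in the gas phase came out 5.7 kcal/mol too low.

Now hold the geometries fixed and vary the method. On the geometries optimised at B3LYP-D3(BJ)/def2-SVP, the saddle point's and those of the minima on both sides, the barrier in electronic energy above the complex of the two partners in the gas phase comes to 24.8 kcal/mol at B3LYP-D3(BJ)/def2-SVP, 21.7 kcal/mol at B3LYP/6-31G(d), 27.5 kcal/mol at M06-2X/6-31G(d), 30.2 kcal/mol at M06-2X/def2-TZVP and 27.7 kcal/mol at ωB97M-V/def2-TZVP.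

Each of three methods can also be set against the one that optimised the geometries. For the first, set against B3LYP-D3(BJ)/def2-SVP, B3LYP/6-31G(d)//B3LYP-D3(BJ)/def2-SVP lowers the barrier, counted from the complex of the two partners, by 3.1 kcal/mol; both barriers are in electronic energy in the gas phase. For the second, set against B3LYP-D3(BJ)/def2-SVP, M06-2X/6-31G(d)//B3LYP-D3(BJ)/def2-SVP raises the barrier, counted from the complex of the two partners, by 2.7 kcal/mol; both barriers are in electronic energy in the gas phase. For the third, set against B3LYP-D3(BJ)/def2-SVP, M06-2X/def2-TZVP//B3LYP-D3(BJ)/def2-SVP raises the barrier, counted from the complex of the two partners, by 5.4 kcal/mol; both barriers are in electronic energy in the gas phase.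

The medium can vary as well, with two continuum models for each of two solvents. In the first solvent, the barrier, counted from the complex of the two partners, moves by 0.4 kcal/mol on the way from the gas phase into a conductor-like polarizable continuum model of acetonitrile, at B3LYP-D3(BJ)/def2-SVP, in electronic energy: the two values count as about the same. With its second model, the barrier, counted from the complex of the two partners, moves by 0.5 kcal/mol on the way from the gas phase into the SMD (solvation model based on density) continuum model of acetonitrile, at B3LYP-D3(BJ)/def2-SVP, in electronic energy: the two values count as about the same. Turning to the other solvent, the barrier, counted from the complex of the two partners, moves by 0.2 kcal/mol on the way from the gas phase into a conductor-like polarizable continuum model of toluene, at B3LYP-D3(BJ)/def2-SVP, in electronic energy: the two values count as about the same. With its second model, the barrier, counted from the complex of the two partners, moves by 0.7 kcal/mol on the way from the gas phase into the SMD (solvation model based on density) continuum model of toluene, at B3LYP-D3(BJ)/def2-SVP, in electronic energy: the two values count as about the same.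

Where does the step lead? The path ends with a reaction energy of -59.3 kcal/mol at B3LYP-D3(BJ)/def2-SVP in the gas phase, in electronic energy, between the minima at the two ends of the path. The step has a reaction energy of -62.2 kcal/mol at ωB97M-V/def2-TZVP//B3LYP-D3(BJ)/def2-SVP in the gas phase, in electronic energy, between the minima at the two ends of the path. The blind forecast of -62.0 kcal/mol for the reaction energy in electronic energy between the minima at the two ends of the path at ωB97M-V/def2-TZVP//B3LYP-D3(BJ)/def2-SVP in the gas phase came out 0.2 kcal/mol too high, which counts as a hit.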